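Both reactions share one skeleton and one ring closure. The 3-chlorophenyl member runs as `C[C:9](=[CH2:3])[C-:1](c1cccc(Cl)c1)[N+:8](C)=[CH2:5]>>C[C:9]1=[C:1](c2cccc(Cl)c2)[N:8](C)[CH2:5][CH2:3]1`, the propyl member as `CCC[C-:1]([C:9](C)=[CH2:3])[N+:8](C)=[CH2:5]>>CCC[C:1]1=[C:9](C)[CH2:3][CH2:5][N:8]1C`. In each reactant, C1 carries the formal negative charge and N8 the formal positive charge, while C5 is doubly bonded to N8 and C3 is doubly bonded to C9. These two methylene ends join: C5-C3 forms, N8-C5 drops to a single bond, C9-C3 drops to a single bond and C1-C9 rises to a double bond. Each product is neutral and holds a five-membered ring with one nitrogen atom and one carbon-carbon double bond.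

The difference lies in the group on C1. The 3-chlorophenyl group joins C1 through a ring carbon, the propyl group through a methylene carbon. C1 is bonded to C9 and N8 and to neither end of the new bond, and the group stands on an end of C1-C9. What does this exchange do to the height of the barrier? What do the two ends of the new bond look like at each transition state? Where does each reaction end?

For the energies, the level is ωB97M-V/def2-TZVP//B3LYP-D3(BJ)/def2-SVP in the gas phase, the energies are given in electronic energy and a barrier is counted from the reactant at its lowest located minimum, unless something else is named. In the calculation, going from the propyl member to the 3-chlorophenyl member raises the barrier in electronic energy above the reactant at its lowest located minimum at ωB97M-V/def2-TZVP//B3LYP-D3(BJ)/def2-SVP in the gas phase by 1.7 kcal/mol, from 8.2 kcal/mol to 9.9 kcal/mol.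

Now the two transition states, where by bond order is meant the Wiberg bond order in the IAO basis, by charge the IAO charge, at B3LYP-D3(BJ)/def2-SVP. On the position along the path, the transition state is early in both members. For the two atoms of the forming bond, the two members are about the same in the charge on C5 and the charge on C3, all at the transition state.

The step ends in the ring product, and the reaction energy in electronic energy between the reactant and the product, each at its lowest located minimum at ωB97M-V/def2-TZVP//B3LYP-D3(BJ)/def2-SVP in the gas phase for the propyl member, -51.8 kcal/mol, is lower than that for the 3-chlorophenyl member, -50.6 kcal/mol. Finally, for comparison with the barriers above, the barrier in electronic energy above the reactant at its lowest located minimum at B3LYP-D3(BJ)/def2-SVP in the gas phase for the 3-chlorophenyl member, 11.1 kcal/mol, is higher than that for the propyl member, 8.8 kcal/mol.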